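`CC(C)[C:6]1=[CH:3][C@H:1](C)[N:2]=[N:5][CH2:9]1`

I start with the groups on the drawing. C1 carries a methyl group and one hydrogen, and it is bonded to N2. C6 carries an isopropyl group and is one end of the ring's carbon-carbon double bond; the other end, C3, carries one hydrogen. C9 is a plain methylene, with two hydrogens and no other group, and it links C6 to N5. N2 and N5 carry no groups at all.

The starting material is `CC(C)[C:6]1=[CH:3][C@H:1](C)[N:2]=[N:5][CH2:9]1`. Its ring has six members, four carbons and two nitrogens, and it contains two double bonds, one between carbons and one between nitrogens. The drawing marks one stereocentre, at C1. With the atoms labelled, the whole change is `CC(C)[C:6]1=[CH:3][C@H:1](C)[N:2]=[N:5][CH2:9]1>>CC(C)[C:6](/[CH:3]=[CH:1]/C)=[CH2:9].[N:5]#[N:2]`.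

Two bonds break in this step: C1-N2 and C9-N5. The two nitrogens leave the ring as `[N:5]#[N:2]`, and N5-N2 rises to a triple bond. In the carbon part, C3-C6 drops to a single bond, while C1-C3 and C6-C9 each rise to a double bond. No new bond forms between atoms that were apart, and the four ring carbons stay joined as an open chain, running from C1 through C3 and C6 to C9.

That chain is the diene `[CH2:9]=[C:6](/[CH:3]=[CH:1]/C)C(C)C`. The isopropyl group stays on C6, now an inner carbon of the diene, and C3 keeps its hydrogen as the other inner carbon. C9 is the methylene end of the diene. C1 is the other end and keeps its methyl group and its hydrogen, but it is an alkene carbon now, and the stereocentre is gone. The double bond at C1 is drawn trans, with the methyl group and C6 on opposite sides.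

For this reaction's class there is a card, counted over 36 reactions that we computed ourselves; as drawn, each is a retro-Diels-Alder loss of dinitrogen from a 3,6-dihydropyridazine to a diene, and each has a path that joins its two ends; all of them start from a 3,6-dihydropyridazine with groups beside nitrogen and on the double bond, and vary in the group on a double-bond carbon of 3,6-dihydropyridazine, with a fixed methyl group on the saturated ring carbon on the far side of the double bond. At ωB97M-V/def2-TZVP//B3LYP-D3(BJ)/def2-SVP in the gas phase, all energies are electronic; a barrier counts from the minimum at the reactant end of the path. Eight of ten barriers of the card lie between 11.6 kcal/mol and 12.9 kcal/mol; the median is 12.3 kcal/mol. Tried on its own members, each left out in turn, the median of the others misses the calculated barrier by 0.5 kcal/mol on the mean; 97% of these estimates lie within two kcal/mol. Made without this reaction, the estimate is 12.3 kcal/mol. The calculation gives a barrier of 13.0 kcal/mol. That lies at the upper edge of the span of the card's middle eight tenths. The estimate came out 0.7 kcal/mol too low, a miss about as large as the card's mean error of 0.5 kcal/mol. At the saddle point, for C1-N2 the card's middle eight tenths run from 1.84 Å to 1.90 Å, the card's estimate is 1.88 Å, the calculated length 1.86 Å; for C9-N5 the card's middle eight tenths run from 1.74 Å to 1.81 Å, the card's estimate is 1.77 Å, the calculated length 1.81 Å. By how far its bonds have changed, this is an early transition state.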